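`CC(C)CC[CH:7]=[O+:2][BH3-:4]`

The bonds to be made and broken, H4-C7 and B4-H4, take their names from the labels in `CC(C)CC[CH:7]=[O+:2][BH3-:4]>>CC(C)CC[CH2:7][O:2][BH2:4]`, where H4 is an unlabelled hydrogen that starts on B4. The step drawn here, read from left to right, is a hydride shift from boron to carbon in the Lewis adduct of a borane and a carbonyl compound. The left side is one molecule, `[BH3-:4][O+:2]=[CH:7]CCC(C)C`, neutral as a whole, with a formal plus charge on oxygen O2 and a formal minus charge on boron B4. In it, carbon C7 is double-bonded to O2 and carries one hydrogen and a branched chain of five carbons. B4 carries three hydrogens, and H4 is one of them. The right side is also one molecule, `[BH2:4][O:2][CH2:7]CCC(C)C`, and it has no formal charges. H4-C7 is the new bond on this side, and C7 now carries two hydrogens, the former H4 among them. B4-H4 is gone, which leaves B4 with two hydrogens. C7-O2 drops to a single bond. O2 and B4 are both uncharged as drawn on the product side. The level is B3LYP-D3(BJ)/def2-SVP in the gas phase, for geometries and harmonic frequencies too; both reaction energies are differences between the reactant and the product, each at its lowest located minimum, product side less reactant side; in this class one molecule becomes another. In electronic energy the reaction energy is -36.9 kcal/mol, with zero-point energy -34.3 kcal/mol: this step's correction comes to +2.6 kcal/mol. The correction is a change in zero-point energy, the energy that every vibration keeps even at absolute zero: as many molecules leave as entered, and what changes is how stiff the vibrations are. Over all 14,077 computed steps in which one molecule becomes another, whatever their class, none larger than 26 non-hydrogen atoms, the median of the corrections is 0.0 kcal/mol and four in five fall between -0.9 kcal/mol and +1.8 kcal/mol; for a step whose class is not counted, that gives: the electronic reaction energy as it stands, margin 1.8 kcal/mol. For the 253 steps counted in this class alone the correction has a median of +2.6 kcal/mol and spans +2.1 kcal/mol to +2.8 kcal/mol in four cases of five; this step lies inside that range. Knowing the class sharpens the estimate: add 2.6 kcal/mol to the electronic reaction energy of a further step to reach the one with zero-point energy, margin 0.5 kcal/mol (how far that range reaches from its median); both margins are on the correction between the two kinds of energy, neither on the level's own error. On this step the coarser rule adds nothing: -36.9 kcal/mol against -34.3 kcal/mol computed, 2.6 kcal/mol apart, outside the coarser rule's margin of 1.8 kcal/mol. With the class's median, -36.9 kcal/mol plus 2.6 kcal/mol, the estimate for this step, -34.3 kcal/mol, meets the computed value to the tenth; here the class's rule comes nearer.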